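Start with what you can see in the drawing. The first partner is `[CH:3]#[N+:6][NH-:8]`, a chain of three heavy atoms. C3 bears one hydrogen, N8 bears one hydrogen, and N6 stands between them with the positive formal charge, while N8 has the negative one. The second partner is `CC(=O)c1ccc([C:9]#[CH:7])cc1`. Its triple bond joins C7, which bears a hydrogen, to C9, which bears a benzene ring with an acetyl group in the para position.

What has to happen? Both ends of the chain must bond to the two carbons of the triple bond, and there are two ways to do it. Here is one: `[CH:3]#[N+:6][NH-:8].CC(=O)c1ccc([C:9]#[CH:7])cc1>>CC(=O)c1ccc(-[c:9]2[nH:8][n:6][cH:3][cH:7]2)cc1`. C3-C7 forms and N8-C9 forms, giving the five-membered ring of `CC(=O)c1ccc(-c2ccn[nH]2)cc1`, where the aryl group sits on the carbon next to the nitrogen that bears the hydrogen. This one goes by the name substituted carbon at nitrogen. Here is the other: `[CH:3]#[N+:6][NH-:8].CC(=O)c1ccc([C:9]#[CH:7])cc1>>CC(=O)c1ccc(-[c:9]2[cH:3][n:6][nH:8][cH:7]2)cc1`. Now C3-C9 forms and N8-C7 forms, giving `CC(=O)c1ccc(-[c:9]2[cH:3][n:6][nH:8][cH:7]2)cc1`, where the aryl group sits on the ring carbon between C3 and C7. This one goes by the name substituted carbon at carbon.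

Which would you pick from the structures alone? The forecaster reasoned that electronic matching of the two ends would decide the matter. The forecaster thought that C3 would carry the largest frontier-orbital amplitude of the dipole, in both the filled and the empty orbital. The forecaster reasoned that the aryl group would polarise the triple bond. C7 should then have the larger coefficient in both alkyne orbitals, and C9 should lie buried in the conjugation with the ring. The best overlap would put C3 onto C7 and would let N8 close onto C9. The crosswise pairing of the rival path would match small with large, and it would also bring C3 up to a carbon shielded by the ring. The forecaster expected that the substituted carbon at nitrogen path would have the lower barrier.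

Unless something else is named, an energy here is an electronic energy at ωB97M-V/def2-TZVP on geometries from B3LYP-D3(BJ)/def2-SVP in the gas phase and a barrier is counted from the separated molecules. On the two barriers, the blind forecast that the substituted carbon at nitrogen path would have the lower barrier does not hold: the barrier in electronic energy above the separated molecules at ωB97M-V/def2-TZVP//B3LYP-D3(BJ)/def2-SVP in the gas phase on the substituted carbon at nitrogen path, 8.4 kcal/mol, and that on the substituted carbon at carbon path, 9.3 kcal/mol, are about the same.

What do the two transition states look like? At each saddle point the reacting atoms form a ring of five. A word on terms: by bond order is meant the Wiberg bond order in the IAO basis, by charge the IAO charge, at B3LYP-D3(BJ)/def2-SVP. The transition state is early in both paths.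

Take the path that joins C3 to C7. The optimised structure has 2.28 Å for C3-C7 and 2.54 Å for N8-C9 at the transition state of the substituted carbon at nitrogen path. Its two alkyne carbons appear as C7 with a charge of -0.22 e and C9 with a charge of -0.03 e.

Now take the path that joins C3 to C9. Here the calculation has 2.38 Å for C3-C9 and 2.29 Å for N8-C7 at the transition state of the substituted carbon at carbon path. The alkyne carbons on this path appear as C9 with a charge of -0.06 e and C7 with a charge of -0.19 e.

And the two ends of the chain, C3 and N8? The two paths are about the same in the charge on C3 and the charge on N8, all at the transition state.

How wide is the gap between the barriers? The barrier in electronic energy above the separated molecules at ωB97M-V/def2-TZVP//B3LYP-D3(BJ)/def2-SVP in the gas phase of the substituted carbon at carbon path and that of the substituted carbon at nitrogen path lie 0.9 kcal/mol apart, which counts as about the same. The substituted carbon at nitrogen path and the substituted carbon at carbon path lie too close to name a winner.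

And the overall reaction energies? The reaction energy in electronic energy between the separate, relaxed molecules of the two sides at ωB97M-V/def2-TZVP//B3LYP-D3(BJ)/def2-SVP in the gas phase on the substituted carbon at nitrogen path, -111.5 kcal/mol, and that on the substituted carbon at carbon path, -111.0 kcal/mol, are about the same.

Last, the level used for the geometries has its own pair of barriers for you to look at: the barrier in electronic energy above the separated molecules at B3LYP-D3(BJ)/def2-SVP in the gas phase on the substituted carbon at nitrogen path, 4.9 kcal/mol, is lower than that on the substituted carbon at carbon path, 6.8 kcal/mol.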